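`C[BH-:8](C)[N+:9](c1cccc(Cl)c1)=[CH2:7]`

The single change between the two structures is the group on N9: a 3-chlorophenyl group in `C=[N+]([BH-](C)C)c1cccc(Cl)c1` and a cyclopropyl group in `C=[N+]([BH-](C)C)C1CC1`. Drawn with labels, the step of the 3-chlorophenyl member is `C[BH-:8](C)[N+:9](c1cccc(Cl)c1)=[CH2:7]>>C[B:8](C)[N:9](c1cccc(Cl)c1)[CH3:7]`; the cyclopropyl member exchanges the same atoms. In both, H8 leaves B8 for C7: the H8-C7 bond forms, the B8-H8 bond breaks, and C7-N9 drops to a single bond. N9 is bonded to both C7 and B8, and the varied group stands on this atom between the two ends of the hydrogen shift. How high is the barrier to this shift in each member, what differs at the transition state, and where does each step end?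

The setting, unless another is named: electronic energy, ωB97M-V/def2-TZVP//B3LYP-D3(BJ)/def2-SVP, the gas phase, with a barrier measured from the reactant at its lowest located minimum. For the barrier, the calculation finds that going from the 3-chlorophenyl member to the cyclopropyl member raises the barrier in electronic energy above the reactant at its lowest located minimum at ωB97M-V/def2-TZVP//B3LYP-D3(BJ)/def2-SVP in the gas phase by 2.1 kcal/mol, from 24.9 kcal/mol to 27.0 kcal/mol.

The transition states come now. By bond order is meant the Wiberg bond order in the IAO basis, at B3LYP-D3(BJ)/def2-SVP. C7, the atom that takes up H8, is one bond from the atom bearing the varied group. How long is the forming bond H8-C7 at the saddle point? H8-C7 at the transition state of the cyclopropyl member, 1.90 Å, is shorter than that bond at the transition state of the 3-chlorophenyl member, 1.95 Å. B8 is also one bond from N9. What of the breaking bond B8-H8? The 3-chlorophenyl member has 1.95 Å for H8-C7 and 1.26 Å for B8-H8 at the transition state of the 3-chlorophenyl member, and the cyclopropyl member has 1.90 Å for H8-C7 and 1.27 Å for B8-H8 at the transition state of the cyclopropyl member. Across the remaining measures of the saddle point, the two members are about the same in the B8-H8 distance, the mean share of their change in bond order that the two forming and breaking bonds have made and the synchronicity, all at the transition state. Along the path, the transition state is early in both members.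

The step ends in `C[B:8](C)[N:9]([CH3:7])c1cccc(Cl)c1` and `C[B:8](C)[N:9]([CH3:7])C1CC1`, each with a methyl group on N9 built from C7 and H8, and with three neighbours on B8. For these end points, the reaction energy in electronic energy between the reactant and the product, each at its lowest located minimum at ωB97M-V/def2-TZVP//B3LYP-D3(BJ)/def2-SVP in the gas phase for the 3-chlorophenyl member, -38.5 kcal/mol, is lower than that for the cyclopropyl member, -36.9 kcal/mol. Taken once more from the geometry calculation, the barrier in electronic energy above the reactant at its lowest located minimum at B3LYP-D3(BJ)/def2-SVP in the gas phase for the 3-chlorophenyl member, 24.6 kcal/mol, is lower than that for the cyclopropyl member, 27.7 kcal/mol.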